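In the step `C/[C:7](N)=[N:2]\[C:5](C)=[C:4](/C)N>>C[C:7]1(N)[N:2]2[C:5]1(C)[C:4]2(C)N`, which bonds have to be made and broken between the labelled atoms, and what does the calculation give for its barrier in two kinds of calculation on one set of geometries?

The steps of one class all share one pattern of changing bonds between the same elements; in this step a carbon-carbon bond forms, a carbon-nitrogen bond forms, a carbon-carbon double bond becomes a single bond and a carbon-nitrogen double bond becomes a single bond; the members are steps that start from one molecule, taken from a public data set and computed anew. For the class it counts which bonds change and which of them share an atom, nothing else in the molecule; no member has more than 9 non-hydrogen atoms.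

C5-C7 and C4-N2 are the two bonds to be made, and none breaks outright: C5-C4 drops to a single bond, and C7-N2 drops to a single bond. The reactant is an open-chain azadiene with C7, N2, C5 and C4 in a row. C7 bears a methyl group and an amino group and is double-bonded to N2. N2 carries no hydrogen and is singly bonded to C5. C5 bears a methyl group and is double-bonded to C4, which bears a methyl group and an amino group. The new bond C5-C7 links the two carbons on either side of N2, and the new bond C4-N2 links the two atoms on either side of C5. At the saddle point the reacting atoms form a ring of four atoms. The product is a bicycle of two three-membered rings, the ring of C7, N2 and C5 and the ring of C4, N2 and C5, which share the atoms N2 and C5. N2 is now bonded to three ring carbons, C5 bears three ring atoms and its methyl group, and C7 and C4 are saturated ring carbons, each with its methyl and amino groups.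

Gas phase, electronic energies, barriers from the minimum at the reactant end of the path; the geometries come from B3LYP-D3(BJ)/def2-SVP. From B3LYP/def2-SVP to B3LYP-D3(BJ)/def2-SVP this step's barrier goes from 65.9 kcal/mol to 65.7 kcal/mol: by -0.2 kcal/mol. Over 91 steps of the class, computed alike, that change has a median of -0.4 kcal/mol; its middle eight tenths run from -1.6 kcal/mol to +0.5 kcal/mol: this step lies inside that span. In the median the class hardly moves, by -0.4 kcal/mol: what matters is the allowance; for a next step of this class computed alike, add the class's median to its barrier at B3LYP/def2-SVP and allow 1.2 kcal/mol either way for the barrier at B3LYP-D3(BJ)/def2-SVP: in the class itself that held for eight of ten or more of the steps. If nothing is added, this step's barrier at B3LYP/def2-SVP is 0.2 kcal/mol off the one at B3LYP-D3(BJ)/def2-SVP; the sum with the median, 65.5 kcal/mol, is 0.2 kcal/mol off, within the allowance. This step is one of the 91 steps counted.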